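`Br/[CH:1]=[CH:4]/[CH:9]=[CH2:2].N#CCOC(=O)[CH:6]=[CH2:3]`

Student: If a paper quotes one barrier for this cycloaddition, how high is that barrier at other levels of theory?

Let us begin with the bonds. Two new bonds have to be made between the two molecules: C2-C3 forms, and C1-C6 forms. Inside the diene `Br/[CH:1]=[CH:4]/[CH:9]=[CH2:2]`, C2-C9 drops to a single bond and C4-C1 drops to a single bond, while C9-C4 rises to a double bond. In the alkene partner `N#CCOC(=O)[CH:6]=[CH2:3]`, C3-C6 drops to a single bond. C1 bears the bromine atom. C6 bears the ester group, whose chain ends in a cyano group. In the product `N#CCOC(=O)[C@H]1CCC=C[C@H]1Br` these two substituted carbons are neighbours in a six-membered ring.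

At the saddle point the reacting atoms form a ring of six atoms, with the diene s-cis and the approach endo. The saddle point and the minima on both sides of it were optimised at B3LYP-D3(BJ)/def2-SVP in the gas phase. Every other level here is a single point on those same optimised structures.

That leaves your question in three parts. How high is the barrier at each level? What does each level give for the reaction energy? How far does each barrier stand from that of the geometry's own level?

A convention for the energies comes before any of them: what follows is electronic energy at B3LYP-D3(BJ)/def2-SVP in the gas phase wherever nothing else is named, with each barrier counted from the separated molecules.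

For the barriers, on the geometries optimised at B3LYP-D3(BJ)/def2-SVP, the saddle point's and those of the minima on both sides, the barrier in electronic energy above the separated molecules in the gas phase comes to 6.5 kcal/mol at B3LYP-D3(BJ)/def2-SVP, 11.3 kcal/mol at B3LYP-D3(BJ)/def2-TZVP, 9.4 kcal/mol at M06-2X/6-31G(d), 13.2 kcal/mol at M06-2X/def2-TZVP and 14.4 kcal/mol at ωB97M-V/def2-TZVP.

Now the reaction energies, in the same order of levels. The geometry's own level yields a reaction energy of -49.0 kcal/mol in electronic energy between the separate, relaxed molecules of the two sides at B3LYP-D3(BJ)/def2-SVP in the gas phase. With the second basis set on the same functional one obtains a reaction energy of -41.2 kcal/mol in electronic energy between the separate, relaxed molecules of the two sides at B3LYP-D3(BJ)/def2-TZVP//B3LYP-D3(BJ)/def2-SVP in the gas phase. The next level returns a reaction energy of -53.4 kcal/mol in electronic energy between the separate, relaxed molecules of the two sides at M06-2X/6-31G(d)//B3LYP-D3(BJ)/def2-SVP in the gas phase. Then comes a reaction energy of -46.9 kcal/mol in electronic energy between the separate, relaxed molecules of the two sides at M06-2X/def2-TZVP//B3LYP-D3(BJ)/def2-SVP in the gas phase. The list closes with a reaction energy of -49.0 kcal/mol in electronic energy between the separate, relaxed molecules of the two sides at ωB97M-V/def2-TZVP//B3LYP-D3(BJ)/def2-SVP in the gas phase.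

What remains are the shifts of the barrier against the level of the geometry. In electronic energy in the gas phase, the change from B3LYP-D3(BJ)/def2-SVP to B3LYP-D3(BJ)/def2-TZVP//B3LYP-D3(BJ)/def2-SVP raises the barrier, counted from the separated molecules, by 4.8 kcal/mol. In electronic energy in the gas phase, the change from B3LYP-D3(BJ)/def2-SVP to M06-2X/6-31G(d)//B3LYP-D3(BJ)/def2-SVP raises the barrier, counted from the separated molecules, by 3.0 kcal/mol. In electronic energy in the gas phase, the change from B3LYP-D3(BJ)/def2-SVP to M06-2X/def2-TZVP//B3LYP-D3(BJ)/def2-SVP raises the barrier, counted from the separated molecules, by 6.7 kcal/mol. In electronic energy in the gas phase, the change from B3LYP-D3(BJ)/def2-SVP to ωB97M-V/def2-TZVP//B3LYP-D3(BJ)/def2-SVP raises the barrier, counted from the separated molecules, by 7.9 kcal/mol.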